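`CC(=O)OC[S@:7](=O)[O:9][CH2:6][C:4]#[C:8]C`

The question is how high the barrier of this step is, and from where and with which method that height is counted.

Five atoms form the ring in which the bonds change, S7, O9, C6, C4 and C8, and the reaction as drawn shows them: `CC(=O)OC[S@:7](=O)[O:9][CH2:6][C:4]#[C:8]C>>CC(=O)OC[S:7](=O)([C:8](C)=[C:4]=[CH2:6])=[O:9]`. In the reactant O9 links S7 to the methylene carbon C6, C6 is joined to C4, and C4 is triple-bonded to C8, which carries a methyl group. S7 also holds a second oxygen and the methylene that leads to the acetate group, and neither of these belongs to the ring. Reading across to the product, C8-S7 forms and C6-O9 breaks. C4-C6 rises to a double bond, O9-S7 rises to a double bond, and C8-C4 drops to a double bond. The three carbons C8, C4 and C6 end as an allene on S7. The step drawn here, read from left to right, is a [2,3] rearrangement of a propargyl sulfinate to an allenyl sulfone.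

How high does the saddle point between these two ends stand, from which minimum is that height counted, and does it move with the method or the surroundings? Energies are given in electronic energy at ωB97M-V/def2-TZVP//B3LYP-D3(BJ)/def2-SVP in the gas phase and a barrier is counted from the reactant at its lowest located minimum, unless something else is named. The calculation assigns the step a barrier of 33.2 kcal/mol at ωB97M-V/def2-TZVP//B3LYP-D3(BJ)/def2-SVP in the gas phase, in electronic energy, above the reactant at its lowest located minimum.

The minimum at the reactant end of the path offers a starting point of its own. The saddle point then stands at a barrier of 32.7 kcal/mol at ωB97M-V/def2-TZVP//B3LYP-D3(BJ)/def2-SVP in the gas phase, in electronic energy, above the minimum at the reactant end of the path.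

Now the method changes while the geometries stay. One set of structures, the saddle point and the minima on both sides as optimised at B3LYP-D3(BJ)/def2-SVP, gives a barrier in electronic energy above the reactant at its lowest located minimum in the gas phase of 34.0 kcal/mol at B3LYP-D3(BJ)/def2-SVP, 39.1 kcal/mol at M06-2X/6-311+G(d,p), 27.5 kcal/mol at PBE0-D3(BJ)/def2-TZVP and 33.2 kcal/mol at ωB97M-V/def2-TZVP. Taken one at a time, going from B3LYP-D3(BJ)/def2-SVP to M06-2X/6-311+G(d,p)//B3LYP-D3(BJ)/def2-SVP, in electronic energy in the gas phase, raises the barrier, counted from the reactant at its lowest located minimum, by 5.1 kcal/mol. In the same comparison, going from B3LYP-D3(BJ)/def2-SVP to PBE0-D3(BJ)/def2-TZVP//B3LYP-D3(BJ)/def2-SVP, in electronic energy in the gas phase, lowers the barrier, counted from the reactant at its lowest located minimum, by 6.5 kcal/mol.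

Last comes the medium: does a continuum around the molecule move the height of the saddle point? At B3LYP-D3(BJ)/def2-SVP, in electronic energy, a conductor-like polarizable continuum model of acetonitrile in place of the gas phase moves the barrier, counted from the reactant at its lowest located minimum, by 0.9 kcal/mol: the two values count as about the same. The second model of that solvent gives this: at B3LYP-D3(BJ)/def2-SVP, in electronic energy, the SMD (solvation model based on density) continuum model of acetonitrile in place of the gas phase moves the barrier, counted from the reactant at its lowest located minimum, by 0.1 kcal/mol: the two values count as about the same. The other solvent receives the same two treatments. At B3LYP-D3(BJ)/def2-SVP, in electronic energy, a conductor-like polarizable continuum model of toluene in place of the gas phase moves the barrier, counted from the reactant at its lowest located minimum, by 0.5 kcal/mol: the two values count as about the same. Beside it, at B3LYP-D3(BJ)/def2-SVP, in electronic energy, the SMD (solvation model based on density) continuum model of toluene in place of the gas phase moves the barrier, counted from the reactant at its lowest located minimum, by 0.2 kcal/mol: the two values count as about the same.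

Where does the step lead? The step shows a reaction energy of 0.2 kcal/mol at B3LYP-D3(BJ)/def2-SVP in the gas phase, in electronic energy, between the minima at the two ends of the path. The path has a reaction energy of -10.8 kcal/mol at ωB97M-V/def2-TZVP//B3LYP-D3(BJ)/def2-SVP in the gas phase, in electronic energy, between the minima at the two ends of the path.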